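Question: for the step `C[O+:5]=[C-:2][O:7][CH:4]=O>>C[O:5][C:2](=[O:7])[CH:4]=O`, how high is the barrier, how long are the two changing bonds at the saddle point, and where between reactant and product does the transition state stand?

The forecaster could see the two drawn structures, the bonds that change, and the method and medium that were to be used; no computed number was available to it. In the reactant `C[O+:5]=[C-:2][O:7][CH:4]=O`, C2 carries a formal negative charge and sits between two oxygen atoms, the positively charged O5 with its methyl group and O7, which is bonded to the formyl carbon C4. In the product `C[O:5][C:2](=[O:7])[CH:4]=O`, C4 is bonded to C2, O7 is drawn with a double bond to C2, and C2-O5 has dropped from a double to a single bond. So O7-C4 breaks and C2-C4 forms, and the three reacting atoms C2, O7 and C4 make up a three-membered ring at the transition state.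

The forecaster pictured the step as an attack of the lone pair on C2 upon the formyl carbon. It reasoned that an acyl carbon should migrate readily because it could accept electron density from that lone pair. The forecaster argued that the two neighbouring oxygens would stabilise the lone pair and thereby add to the barrier, and that the small ring would add to it as well. From these opposing influences the forecaster expected a barrier of middling height. The forecaster judged that the product should be much more stable than the reactant, because ordinary carbonyl groups would replace a charge-separated carbene. It concluded that this driving force would push the transition state toward the reactant side, so that it should be early. The new bond was accordingly expected to be still long, and the breaking bond was expected to be stretched only a little beyond a normal single bond.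

The data set of Grambow, Pattanaik and Green reports no path followed down from this saddle point; it checked that the motion of the imaginary mode fits the bonds that change. The saddle point and the energies at ωB97X-D3/def2-TZVP are the set's: enthalpies in the gas phase, each side as the set optimised it. Ours, at B3LYP-D3(BJ)/def2-SVP on the set's geometries, are the bond orders (Wiberg, IAO basis), the IAO charges and any energy named at that level. The direction told here is the opposite of the one that the set lists, and the barrier at the set's level is counted from the set's own energies of the saddle point and of the side told here as the reactant.

The geometry comes before the energies. The optimised reactant has an O7-C4 distance of 1.38 Å in the reactant, and the saddle point shows an O7-C4 distance of 1.59 Å at the transition state. The forecast of 1.58 Å for O7-C4 came out 0.01 Å too short, which counts as a hit. For the new bond the computed saddle point has a C2-C4 distance of 1.79 Å, to be set beside a C2-C4 distance of 1.53 Å in the product. On that second length: the blind forecast of 2.05 Å for C2-C4 at the transition state came out 0.26 Å too long.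

The bond orders say how much of each change is present in this one picture. The calculation finds an O7-C4 bond order of 0.57 and a C2-C4 bond order of 0.49. In shares of the change, O7-C4 has made 43% of its change in bond order, and C2-C4 has made 53% of its change in bond order. On average the two forming and breaking bonds stand at 48% of their change in bond order. As to the position of the transition state, the blind forecast that the transition state would be early does not hold: the transition state is central.

The energies remain. Between the two sides stands a -38.1 kcal/mol reaction energy. The way back has a 56.6 kcal/mol reverse barrier above the product. In the direction asked about, the answer is an 18.4 kcal/mol barrier above the reactant. For this height, the blind forecast of 19.0 kcal/mol for the barrier came out 0.6 kcal/mol too high, which counts as a hit.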